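Start with the groups at the reacting atoms in this step: `COC(OC)[C@@H]1C[C@:6]2(C)[N:3]=[CH:5][C@H:1]1[N:4]=[N:7]2>>COC(OC)[C@@H]1C[C:6](C)=[N:3][CH:5]=[CH:1]1.[N:4]#[N:7]`. As drawn, from left to right, this step is a retro-Diels-Alder loss of dinitrogen from the bridged adduct of an azine and an alkene or allene. The reactant is one bridged bicyclic molecule, `COC(OC)[C@@H]1C[C@:6]2(C)[N:3]=[CH:5][C@H:1]1[N:4]=[N:7]2`. What sits on its two bridgehead carbons, C6 and C1? C6 carries a methyl group, and C1 carries a hydrogen atom, with a dimethoxymethyl group on the ring carbon next door. Which atoms link those bridgeheads through nitrogen? N7 is bonded to C6, N4 is bonded to C1, and a double bond joins N4 to N7. A second link runs from C6 through N3, which is double-bonded to C5, and C5 is bonded to C1. What is gone on the product side? C6-N7 breaks and N4-C1 breaks. N4 and N7 now make up a separate molecule, `[N:4]#[N:7]`, and N7-N4 rises to a triple bond. The other product, `COC(OC)[C@H]1[CH:1]=[CH:5][N:3]=[C:6](C)C1`, is a six-membered ring holding one nitrogen atom. Which bonds are new there? No pair of atoms gains a bond that it lacked in the reactant, but the drawn orders change. C6-N3 rises to a double bond, C1-C5 rises to a double bond, and C5-N3 drops to a single bond. C6 and C1 are stereocentres as drawn in the reactant, and in the product each is one end of a double bond. In this class one molecule becomes two; the level is B3LYP-D3(BJ)/def2-SVP in the gas phase, for geometries and harmonic frequencies too; each reaction energy is the difference between the separate, relaxed molecules of the two sides: what the product side has, less what the reactant side has. A correction of -4.1 kcal/mol leads from this step's reaction energy of -31.4 kcal/mol in electronic energy to -35.5 kcal/mol with zero-point energy. The correction is a change in zero-point energy, the energy that every vibration keeps even at absolute zero: where one molecule splits, some of its vibrations turn into translation and rotation of the two parts, which takes from the product side's zero-point energy. Class aside, over 8,144 computed steps in which one molecule becomes two, none larger than 24 non-hydrogen atoms, -3.8 kcal/mol is the median correction, and from -5.0 kcal/mol to -2.4 kcal/mol lie four in five; so a step of no known class is estimated by its electronic reaction energy less 3.8 kcal/mol, with 1.4 kcal/mol as the margin. For the 538 steps counted in this class alone the correction has a median of -4.1 kcal/mol and spans -4.4 kcal/mol to -3.8 kcal/mol in four cases of five; the step told here stands inside that range. Knowing the class sharpens the estimate: take 4.1 kcal/mol off the electronic reaction energy of a further step to reach the one with zero-point energy, margin 0.3 kcal/mol, that range's farthest reach from its median; such a margin covers the correction alone and says nothing of how accurate either reaction energy is. For this step the count of molecules alone leads to -35.2 kcal/mol, the calculation to -35.5 kcal/mol: a gap of 0.3 kcal/mol, inside the count's margin of 1.4 kcal/mol. The class's rule on this step: -31.4 kcal/mol less 4.1 kcal/mol gives -35.5 kcal/mol, which is the computed value to the tenth; of the two the class's rule lands nearer.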